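`CCC/[C:2](=[CH:1]/[CH:6]=[CH2:7])[CH:9]=[CH2:3]`

A propyl group on C2 is the one substituent on the six-carbon chain of the reaction as drawn, `CCC/[C:2](=[CH:1]/[CH:6]=[CH2:7])[CH:9]=[CH2:3]>>CCC[C:2]1=[CH:9][CH2:3][CH2:7][CH:6]=[CH:1]1`. The step drawn here, read from left to right, is a 6 pi electrocyclic ring closure.

The reactant `[CH2:7]=[CH:6]/[CH:1]=[C:2](\[CH:9]=[CH2:3])CCC` is an open-chain triene whose carbons run in the sequence C7, C6, C1, C2, C9, C3. Its three double bonds are C7-C6, C1-C2 and C9-C3, linked by the single bonds C6-C1 and C2-C9. C7 and C3 are the methylene ends of the chain, each bearing two hydrogens. C6, C1 and C9 each bear one hydrogen, and C2 carries the propyl group in place of a hydrogen. Across the C1-C2 double bond, the propyl group and C6 stand trans, while C6 and C9 stand cis. The two chain ends, C7 and C3, are the atoms that become bonded: C7-C3 forms, and it is the one new sigma bond of the step. C7-C6, C1-C2 and C9-C3 each drop to a single bond. C6-C1 and C2-C9 each rise to a double bond. No hydrogen moves from one carbon to another, and the three carbons of the propyl group take part in none of these changes. The product `CCC[C:2]1=[CH:9][CH2:3][CH2:7][CH:6]=[CH:1]1` is a cyclohexadiene, with a six-membered carbon ring closed by the new C7-C3 bond. C7 and C3 are now ring methylene carbons, and C2 bears the propyl group as a member of the new C2-C9 double bond.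

Electronic energies in the gas phase, barriers from the reactant at its lowest located minimum; both levels on geometries from B3LYP-D3(BJ)/def2-SVP. From M06-2X/def2-TZVP to ωB97M-V/def2-TZVP this step's barrier goes from 30.6 kcal/mol to 30.3 kcal/mol: by -0.3 kcal/mol. Of its class 171 steps are computed alike: for them that move has a median of -0.4 kcal/mol, and eight of ten lie between -1.0 kcal/mol and +0.2 kcal/mol: this step lies inside that span. Between M06-2X/def2-TZVP and ωB97M-V/def2-TZVP the class's median move is small, -0.4 kcal/mol: on a next step of this class computed alike it is the allowance that counts: 0.6 kcal/mol around the barrier at M06-2X/def2-TZVP with the median added, as in eight of ten or more of these steps. Tried on this step: 30.2 kcal/mol expected, 30.3 kcal/mol found at ωB97M-V/def2-TZVP: off by 0.1 kcal/mol, inside the allowance.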